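`COC[N+:2](=[CH2:4])[CH-:8][C:10]1=[C:1]([CH3:5])CCC1`

How does H5 get from C5 to C4 in `COC[N+:2](=[CH2:4])[CH-:8][C:10]1=[C:1]([CH3:5])CCC1>>COC[N:2]([CH3:4])/[CH:8]=[C:10]1/CCC[C:1]1=[CH2:5]`?

Start with what must be made and broken: H5-C4 forms and H5-C5 breaks. As drawn, from left to right, this step is a [1,6] shift of hydrogen from a methyl group, cis to the dipole on the far carbon of the vinyl group, to the methylene end of a vinyl azomethine ylide, giving an N-methyl-1-aminodiene. C5 is the methyl carbon on C1, and C1 is double-bonded to C10. A five-membered carbon ring holds that double bond. C10 carries C8, C8 carries N2, and N2 is double-bonded to C4, the methylene end. N2 also bears the methoxymethyl group. The drawing asks for more in the same step: C5-C1 rises to a double bond, C10-C8 rises to a double bond, C1-C10 drops to a single bond and N2-C4 drops to a single bond.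

A word on conventions before we go on: charges are IAO charges and bond orders are Wiberg bond orders in the IAO basis, at B3LYP-D3(BJ)/def2-SVP. Now the open questions. Where does H5 stand at the saddle point, and how far has each of its two bonds come? What charge does it carry on the way? How high is the climb, and where does the step end?

Take the two ends of the hydrogen's journey. The optimised reactant has an H5-C5 distance of 1.11 Å at the reactant end of the path, and the optimised product has an H5-C4 distance of 1.10 Å at the product end of the path. Between them lies a saddle point with a single imaginary frequency of 959i cm-1. Its geometry has lengths of 1.52 Å for H5-C4 and 1.28 Å for H5-C5 at the transition state. The bonds to H5 there carry an H5-C4 bond order of 0.35 and an H5-C5 bond order of 0.58. Measured against the whole change, H5-C4 stands at 35% of its change in bond order, and H5-C5 stands at 36% of its change in bond order. H5-C5 and H5-C4 are about equally far along at the transition state. Along the path as a whole, the path has a single stage, and the transition state is early.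

What about the charge on the travelling hydrogen? The calculation places a charge of 0.13 e on H5 at the reactant end of the path and a charge of 0.13 e on H5 at the transition state. The carbon receiving it has a charge of -0.35 e on C4 at the reactant end of the path and a charge of -0.32 e on C4 at the transition state.

Now the energy. Energies are given in electronic energy at M06-2X/def2-TZVP//B3LYP-D3(BJ)/def2-SVP in the gas phase and a barrier is counted from the minimum at the reactant end of the path, unless something else is named. The climb to the saddle point comes out as a barrier that comes to 7.7 kcal/mol above the minimum at the reactant end of the path, in electronic energy at M06-2X/def2-TZVP//B3LYP-D3(BJ)/def2-SVP in the gas phase. The step ends with a reaction energy that comes to -24.5 kcal/mol between the minima at the two ends of the path, in electronic energy at M06-2X/def2-TZVP//B3LYP-D3(BJ)/def2-SVP in the gas phase.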